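What did the forecaster think first on seeing this reaction? `[N:9](=[CH:2]/[C@@]12C[C@@H](O)CC[C@@]2([C@H]2CCC2=CC1)C)/c1ccc(cc1)F.[OH:6][C:7](=O)[C@@H]1CCC[N:5]1/[CH:11]=[CH:3]/C>>c1(ccc(F)cc1)[NH:9][C@@H:2]([C@@H:3](/[CH:11]=[N+:5]1\CCC[C@H]1[C:7](=O)[O-:6])C)[C@]12CC=C3[C@@H]([C@]2(CC[C@@H](C1)O)C)CC3`

In kind, the step is an addition of a proline enamine to an imine. The forecaster thought that the enamine carbon C3 would attack the imine carbon C2 and that the acid would pass its proton H6 to N9. Where would the ease of that attack come from? Protonation should make the imine far more electrophilic, and the pyrrolidine nitrogen should push electron density through the enamine. And what would count against it? It expected a cost from the quaternary ring carbon on C2, from the ring framework around it and from the methyl group on C3. It also expected a penalty for the developing charge separation. The forecaster judged the height of the barrier from these factors.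

Now take the two distances it guessed at. The forecaster expected C2-C3 to be clearly longer than a normal single bond at the saddle point. It reasoned that N9 would be a good base and would gain basicity as C2 came under attack. H6-O6 should be substantially stretched, with the proton close to shared between O6 and N9.

Read the drawing for yourself now. Two bonds form, C2-C3 and N9-H6, and one breaks, H6-O6. C2-N9 and C11-C3 each drop to a single bond, and N5-C11 becomes a double bond. In the product N5 bears a formal positive charge and O6 a formal negative one.

Now you bring in the calculation. Behind both geometries and energies stands OrbMol v2 (a neural network potential). Barriers start from the two partners' complex, in gas-phase electronic energy, unless said otherwise.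

How high is this step? You are looking at a barrier of 37.5 kcal/mol. The blind forecast of 12.0 kcal/mol for the barrier came out 25.5 kcal/mol too low. For the whole step you have a reaction energy of 18.0 kcal/mol from one end of the path to the other. The path was followed from one starting conformer.

What about the carbon-carbon bond? In the optimised saddle point you read C2-C3 measuring 2.20 Å at the saddle. The forecast of 2.05 Å for C2-C3 proved 0.15 Å too short. Set beside that, you have C2-C3 of length 1.58 Å at the path's product end.

Wiberg bond orders were computed with GFN2-xTB. How far have the bonds changed at the transition state? Around the carbon-carbon bond you find C2-C3 with a bond order of 0.38 at the saddle point, C11-C3 with a bond order of 1.36 and N5-C11 with a bond order of 1.42. The imine and carboxyl groups show C2-N9 with a bond order of 1.34 and O6-C7 with a bond order of 1.45.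

Now look at the proton H6. On the nitrogen side you see N9-H6 with a bond order of 0.82 and N9-H6 measuring 1.04 Å at the transition state. Next to that stands N9-H6 measuring 1.01 Å in the path's last minimum. On the oxygen side you see H6-O6 with a bond order of 0.08 in the transition state. And its length? You have H6-O6 measuring 1.00 Å at the path's start and then H6-O6 measuring 1.68 Å in the transition state. The guess of 1.25 Å for H6-O6 lay 0.43 Å too short. The potential aims to copy ωB97M-V with def2-TZVPD. The energy of the saddle point was lowered by three tenths of a kcal/mol, to agree with DFT on like steps.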